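`[Rh+2:5]<-1<-2<-3<-4(<-[cH]5[cH]1[cH-]4[cH]2[cH]35)([O:4]C(=[O:1])C)<-[n:6]1c2n(CCC)nc(c2c([nH]c1-c1[cH:3]cccc1OCC)=O)C`

The organic partner is a pyrazole fused to a pyrimidinone, with a propyl group on a pyrazole nitrogen, a methyl group on a pyrazole carbon and a carbonyl group on the pyrimidinone ring, and it is bound to rhodium Rh5 through the ring nitrogen N6. An aryl ring hangs on the carbon next to N6; it carries H3 on C3, and an ethoxy group sits on the other carbon flanking the bond to the heterocycle. The step reads: `[Rh+2:5]<-1<-2<-3<-4(<-[cH]5[cH]1[cH-]4[cH]2[cH]35)([O:4]C(=[O:1])C)<-[n:6]1c2n(CCC)nc(c2c([nH]c1-c1[cH:3]cccc1OCC)=O)C>>[Rh+2:5]<-1<-2<-3<-45(<-[n:6]6c(-c7[c:3]5cccc7OCC)[nH]c(c5c(C)nn(CCC)c56)=O)(<-[O:4]=C(C)[OH:1])<-[cH]5[cH]4[cH]1[cH]2[cH-]35`. What happens here is a metalation of an aromatic carbon by rhodium, with the proton passed to a bound carboxylate. In the starting complex Rh5 carries cyclopentadienyl and acetate. Energies and coordinates come from OrbMol v2 (a neural network potential). At the start C3 touches Rh5, though no bond is drawn. As drawn, Rh5-C3 and H3-O1 form, and C3-H3 breaks. The complex bears one positive charge in all, and the counterion was left out. At the finish the aryl ring and the heterocycle complete a ring on Rh5 through C3 and N6, and acetic acid stays on the metal through O4.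

The forecaster, given the structures, the kind of step and a remark on the starting form and no number, took the metal for a cationic half-sandwich rhodium centre held by the heterocycle through N6, with acetate held through O4 and its carbonyl oxygen O1 free to swing toward H3. It judged the start preorganised, the aryl ring having already turned toward the metal, so that the costly rotation and the loss of aromatic contact were largely paid for and the remaining barrier looked modest. It reasoned that the positive charge made the rhodium strongly electrophilic and polarised the C3-H3 bond, that the bare cyclopentadienyl ring, donating less than a permethylated ring, helped further, and that the acetate, held at O4 while reaching over with O1, paid some strain, with the ethoxy group too far from C3 to hinder. For the finish it weighed the new bonds to the aryl carbon and on oxygen against the lost acetate bond and the carbon-hydrogen bond, thought them roughly level, and let the gas-phase cation keep the neutral acid on its carbonyl oxygen, which pointed to a step a little downhill. At the top it pictured the bond from rhodium to C3 as almost made and C3-H3 clearly stretched, the proton about midway but still nearer carbon.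

The calculation now answers the forecast. OrbMol v2 was fitted to ωB97M-V/def2-TZVPD, and a small network trained at this level on like steps corrected its electronic energies. The barrier is counted from the form with a free carboxylate arm, not from the chelate. How high is the barrier? Counting starts at the starting minimum, in gas-phase electronic energy. The computation shows a 2.7 kcal/mol barrier. One starting conformer stands behind the barrier. The second minimum sits 21.6 kcal/mol below the first. For the barrier the guess was 11.0 kcal/mol, 8.3 kcal/mol too high. The guess for the end minus the start, -1.5 kcal/mol, came out 20.1 kcal/mol too high.

What does the top of the step look like? Rh5-C3 comes to 2.22 Å at the top, against 2.56 Å at the outset and 2.02 Å at the finish. On Rh5-C3 at the saddle point the forecaster said 2.21 Å, which is 0.01 Å too short. C3-H3 passes from 1.09 Å at the outset to 1.26 Å at the top. On C3-H3 in the transition structure the forecaster gave 1.34 Å, which is 0.08 Å too long. H3-O1 is 1.42 Å at the top and 0.98 Å at the finish. The angle C3-H3-O1 is 163° at the top. Rh5-O4 passes from 2.02 Å at the outset to 2.06 Å at the top and to 2.14 Å at the finish. Rh5-N6 is 2.13 Å at the outset, 2.12 Å at the top and 2.11 Å at the finish. The angle N6-Rh5-C3 is 76° at the top and 79° at the finish. At the top the angle O4-Rh5-C3 comes to 99°.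

A caution attaches to these energies. One barrier of the step, forward or back, is near the error of the method. Zero-point energy is missing from the electronic energies, while a hydrogen moves in this step. The other steps of the cycle were not computed.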